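Your first sight of this step is the one the forecaster had: `CC[C@@H]1[C@@H](C(=O)OC)[C@H:6]2[N:9]=[N:1][C@@H:3]1[CH:7]=[N:4]2>>CC[C@@H]1[C@@H](C(=O)OC)[CH:6]=[N:4][CH:7]=[CH:3]1.[N:1]#[N:9]`.

As drawn, from left to right, this step is a retro-Diels-Alder loss of dinitrogen from the bicyclic adduct of an azine and an alkene.

What did the forecaster seize on first? The forecaster reasoned that releasing so stable a molecule would make the step strongly exergonic. It thought that the ring left behind would gain conjugation.

Now read the drawing yourself. C3-N1 and N9-C6 break, and N1 and N9 leave as dinitrogen. C6-N4 rises to a double bond, C3-C7 rises to a double bond, N1-N9 rises to a triple bond, and N4-C7 drops to a single bond. What stays behind is a six-membered ring. The ethyl group stands on the carbon next to C3, and the ester group on the carbon next to C6.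

What follows from the forecaster's first thought? The forecaster concluded that a step so far downhill should have an early transition state. It expected the favourable product to keep the barrier low. And the saddle point? The forecaster expected the two breaking bonds to be stretched only moderately by then. It expected the bond at C6 to be slightly longer, since developing imine-diene conjugation should stabilise that end.

Now to the calculation, and to the saddle point itself. It comes with a single imaginary frequency of 506i cm-1, and of the stretching of the two breaking bonds in the imaginary mode, C3-N1 makes up 51%.

Take C3-N1 on its own: the path carries it from a C3-N1 distance of 1.51 Å at the reactant end of the path to a C3-N1 distance of 1.85 Å at the transition state. The forecast of 1.98 Å for C3-N1 turned out 0.13 Å too long, which counts as a hit.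

The other bond, N9-C6, goes from an N9-C6 distance of 1.51 Å at the reactant end of the path to an N9-C6 distance of 1.80 Å at the transition state. The forecast of 2.05 Å for N9-C6 turned out 0.25 Å too long. Side by side, C3-N1 at the transition state, 1.85 Å, is longer than N9-C6, 1.80 Å.

Next comes a second measure. By bond order is meant the Wiberg bond order in the IAO basis, by charge the IAO charge, at B3LYP-D3(BJ)/def2-SVP. The optimised saddle point has a bond order of 0.56 for C3-N1 at the transition state and a bond order of 0.58 for N9-C6. Between the two departing nitrogens you find a bond order of 2.34 for N1-N9. In the ring you find a bond order of 1.26 for C3-C7, a bond order of 1.28 for C6-N4 and a bond order of 1.57 for N4-C7.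

How far does that put the breaking bonds? C3-N1 has made 40% of its change in bond order, and N9-C6 has made 37% of its change in bond order. On average the two breaking bonds stand at 39% of their change in bond order. The blind forecast that the transition state would be early holds: this is an early transition state. Along the path the bonds change in one stage, and along the path C3-N1 and N9-C6 change together.

That leaves the energy. Unless something else is named, an energy here is a free energy (low modes after Grimme, 1 atm) at B3LYP-D3(BJ)/def2-TZVP on geometries from B3LYP-D3(BJ)/def2-SVP in the gas phase and a barrier is counted from the reactant at its lowest located minimum. For the whole step you get a reaction energy that comes to -49.8 kcal/mol between the separate, relaxed molecules of the two sides, in free energy (low modes after Grimme, 1 atm) at B3LYP-D3(BJ)/def2-TZVP//B3LYP-D3(BJ)/def2-SVP in the gas phase.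

And how high is the climb to the saddle point? The barrier in free energy (low modes after Grimme, 1 atm) above the reactant at its lowest located minimum in the gas phase, always with the saddle point and the minima on both sides as optimised at B3LYP-D3(BJ)/def2-SVP, comes to 5.5 kcal/mol at B3LYP-D3(BJ)/def2-SVP, 5.3 kcal/mol at B3LYP-D3(BJ)/6-31G(d), 7.5 kcal/mol at M06-2X/def2-TZVP, 9.3 kcal/mol at ωB97X-D/def2-TZVP and 4.3 kcal/mol at B3LYP-D3(BJ)/def2-TZVP. The blind forecast of 21.0 kcal/mol for the barrier in free energy (low modes after Grimme, 1 atm) above the reactant at its lowest located minimum at B3LYP-D3(BJ)/def2-TZVP//B3LYP-D3(BJ)/def2-SVP in the gas phase turned out 16.7 kcal/mol too high.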